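Start with what is drawn, and claim nothing beyond it. In `[CH2:7]=[C:6](NC(C)=O)C(=O)OC` the double bond C6-C7 joins two unlike carbons: C6 carries a methyl ester group and an acetamido group, the latter attached through its nitrogen, while C7 carries two hydrogens and nothing else. In `[CH:9]#[N+:4][NH-:1]` the chain of three atoms runs C9, N4, N1. C9 bears one hydrogen and is tied to N4 by a triple bond, N4 carries a formal positive charge, and N1 bears one hydrogen and a formal negative charge.

What has to be known next is how the two ends can meet. Each end of the chain must bond to one end of C6-C7, and a ring of five atoms results. Two pairings exist. On the path named substituted carbon at carbon, C9-C6 forms and N1-C7 forms, as in `[CH:9]#[N+:4][NH-:1].COC(=O)[C:6](NC(C)=O)=[CH2:7]>>COC(=O)[C@:6]1(NC(C)=O)[CH:9]=[N:4][NH:1][CH2:7]1`. On the path named substituted carbon at nitrogen, C9-C7 forms and N1-C6 forms, as in `[CH:9]#[N+:4][NH-:1].COC(=O)[C:6](NC(C)=O)=[CH2:7]>>COC(=O)[C@:6]1(NC(C)=O)[NH:1][N:4]=[CH:9][CH2:7]1`. In both, C6-C7 drops to a single bond and C9-N4 ends as a double bond. The products differ in the neighbour of the substituted carbon: `COC(=O)[C@]1(NC(C)=O)C=NNC1` against `COC(=O)[C@@]1(NC(C)=O)CC=NN1`.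

What could be said before any calculation? The forecaster reasoned that C9 would be the nucleophilic, electron-rich end of the dipole and N1 the less reactive end. The forecaster expected that the ester group would polarize the alkene and make C7 the electrophilic site. The forecaster thought that the acetamido nitrogen would donate into C6 and reduce its appetite for the dipole carbon, which is probably mistaken, since that donation mainly enriches the far carbon, C7. The forecaster argued that a carbon-carbon bond from C9 to C6 would have to enter the region between the ester group and the acetamido group, and that bonding from the nitrogen end would tolerate this better. The forecaster expected that the path with the substituted carbon at nitrogen would have the lower barrier. The forecaster judged that the bias would be moderate, with a clear gap between the two barriers.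

Unless something else is named, an energy here is an electronic energy at ωB97M-V/def2-TZVP on geometries from B3LYP-D3(BJ)/def2-SVP in the gas phase, and a barrier is counted from the separated molecules. As to the ordering of the two barriers, the blind forecast that the substituted carbon at nitrogen path would have the lower barrier holds: the barrier in electronic energy above the separated molecules at ωB97M-V/def2-TZVP//B3LYP-D3(BJ)/def2-SVP in the gas phase on the substituted carbon at carbon path, 5.2 kcal/mol, is higher than that on the substituted carbon at nitrogen path, 2.2 kcal/mol. The blind forecast of 3.0 kcal/mol for the gap by which the substituted carbon at nitrogen path would lie below the other, both barriers taken in electronic energy above the separated molecules at ωB97M-V/def2-TZVP//B3LYP-D3(BJ)/def2-SVP in the gas phase, came out exactly right, which counts as a hit.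

What exactly is the claim, stated on its own terms? The substituted carbon at nitrogen path is favoured over the substituted carbon at carbon path, of the paths computed, and the barrier in electronic energy above the separated molecules at ωB97M-V/def2-TZVP//B3LYP-D3(BJ)/def2-SVP in the gas phase of the substituted carbon at carbon path lies 3.0 kcal/mol above that of the substituted carbon at nitrogen path.

How far has each new bond come at the top of each path? By bond order is meant the Wiberg bond order in the IAO basis, at B3LYP-D3(BJ)/def2-SVP. Take the substituted carbon at nitrogen path: C9-C7 has covered 28% of the way to its product bond order at the transition state of the substituted carbon at nitrogen path, and N1-C6 has covered 10% of the way to its product bond order. Does one of the two stand out there? C9-C7 is further along than N1-C6 at the transition state of the substituted carbon at nitrogen path.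

Now the same question for the other pairing. On the substituted carbon at carbon path, C9-C6 has covered 21% of the way to its product bond order at the transition state of the substituted carbon at carbon path, and N1-C7 has covered 37% of the way to its product bond order. Again the two bonds need telling apart: N1-C7 is further along than C9-C6 at the transition state of the substituted carbon at carbon path.

Can the two saddle points be set side by side? The mean share of their change in bond order that the two forming bonds have made at the transition state of the substituted carbon at carbon path, 29%, is larger than that at the transition state of the substituted carbon at nitrogen path, 19%. And how even is the bond making within each? The synchronicity at the transition state of the substituted carbon at carbon path, 0.72, is larger than that at the transition state of the substituted carbon at nitrogen path, 0.54. Where do they stand along the whole path? The transition state is early in both paths.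

What of the two products? The reaction energy in electronic energy between the separate, relaxed molecules of the two sides at ωB97M-V/def2-TZVP//B3LYP-D3(BJ)/def2-SVP in the gas phase on the substituted carbon at nitrogen path, -64.4 kcal/mol, is lower than that on the substituted carbon at carbon path, -61.4 kcal/mol.

One check remains: what do the two barriers come to with the method that made the geometries? The barrier in electronic energy above the separated molecules at B3LYP-D3(BJ)/def2-SVP in the gas phase on the substituted carbon at nitrogen path, -1.9 kcal/mol, is lower than that on the substituted carbon at carbon path, 1.4 kcal/mol.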